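The two molecules are an imine whose carbon sits in a three-membered ring with one oxygen and one methylene group, and ethyl methyl ether. The labelled reaction is `[H]/[N:1]=[C:2]1/CO1.C[O:5][CH2:3][CH3:4]>>C[O:5][C:2]1([NH2:1])CO1.[CH2:4]=[CH2:3]`. As drawn, the products are ethene and a ring carbon that carries an amino and a methoxy group; N1-H4 and C2-O5 form, C4-H4 and C3-O5 break. The reacting atoms make a ring of six at the transition state. In the calculation, at either end of the path the molecules lie side by side in one complex.

Bond by bond, the Wiberg order (IAO basis, at B3LYP-D3(BJ)/def2-SVP) at the reactant end of the path, then at the transition state, then at the product end: N1-H4 0.00, 0.42, 0.90; C2-O5 0.00, 0.51, 0.96; C4-H4 0.95, 0.46, 0.01; C3-O5 0.96, 0.53, 0.00; C3-C4 1.03, 1.30, 2.02; C2-N1 1.91, 1.39, 1.05. Around the ring of six reacting atoms, the bonds that form or break have come about equally far at the transition state: between 45% and 53% of their change in bond order. A synchronicity of 1 would mean that the bonds that form or break (N1-H4, C2-O5, C4-H4 and C3-O5) have all gone through the same share of their change in bond order at the transition state; it is 0.95, and the bonds that only change their order are not counted in it. H4 is the hydrogen of the ether's terminal methyl group, passed from carbon to the imine nitrogen. C4-H4 and N1-H4 make up 50% and 48% of the stretching of the four forming and breaking bonds in the transition state's imaginary mode (1600i cm-1): the largest shares.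

The IAO charges on the named atoms, at B3LYP-D3(BJ)/def2-SVP, in e, again at the reactant end of the path, the transition state and the product end: H4 0.15, 0.22, 0.25; C4 -0.38, -0.51, -0.28; C3 -0.02, -0.05, -0.27; O5 -0.39, -0.35, -0.39; C2 0.37, 0.45, 0.47; N1 -0.47, -0.56, -0.54. C4 is the methyl carbon of the ethyl group, bonded to C3 and to the migrating H4, and it ends as one methylene of ethene; C4 is more negative at the transition state than at either end of the path: by 0.13 e than at the reactant end, by 0.23 e than at the product end. The Wiberg orders of an atom's own changing bonds, summed at the reactant end of the path, then at the transition state, then at the product end: C4 (C4-H4 and C3-C4): 1.98, 1.76, 2.03, with its lowest value at the transition state. Where a labelled atom with two or more changing bonds is more negative at the transition state than at either end of the path, the sum of these bonds' orders is lowest at the transition state, by 0.10 or more against both ends, in 95 of every 100 such atoms in the steps computed for this set as this one was, neither lowest nor highest by that much in 5, and highest in 0; C4 belongs to the 95 with the lowest sum at the transition state. For this exchange of an ethyl group's hydrogen and oxygen onto the imine nitrogen and carbon, the computation yields a barrier in electronic energy above the separated molecules at ωB97M-V/def2-TZVP//B3LYP-D3(BJ)/def2-SVP in the gas phase that comes to 63.3 kcal/mol.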